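Reactant end of the path, every bond still as drawn on the left: `O=[N+]([O-])c1ccc([N:7]=[N+:4]=[N-:3])cc1.CO[C:1]#[CH:5]>>CO[c:1]1[n:7](-c2ccc([N+](=O)[O-])cc2)[n:4][n:3][cH:5]1`. As drawn, from left to right, this step is a 1,3-dipolar cycloaddition of an azide to an alkyne.

Notes for myself, reading the left side atom by atom. The azide is a chain of three nitrogens, N7, N4 and N3. N7 is the one bonded to the benzene ring, N4 stands in the middle of the chain, and N3 is the terminal nitrogen with nothing else attached. The benzene ring carries a nitro group para to N7. The alkyne is short: C1 is triply bonded to C5, C1 bears the methoxy group through its oxygen, and C5 bears the one hydrogen.

Now the right side. The product holds a five-membered ring of three nitrogens and two carbons. Reading round it, C1 is bonded to N7, N7 to N4, N4 to N3, N3 to C5, and C5 back to C1. The methoxy group is still on C1, the benzene ring with its nitro group is still on N7, and the hydrogen is still on C5. Two bonds form, N7-C1 and N3-C5. Nothing is drawn as breaking. C1-C5 is triple on the left and a ring bond on the right. N7-N4 and N4-N3 are links of the chain on the left and ring bonds on the right.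

Conventions for everything from here on. Unless something else is named, an energy here is an electronic energy at B3LYP-D3(BJ)/def2-SVP in the gas phase and a barrier is counted from the complex of the two partners. The charges are IAO charges and the bond orders are of Wiberg's kind, in the IAO basis.

The pairs to watch on the climb are N7 with C1 and N3 with C5: at 24% of the stretch of the path in which the bonds change, the electronic energy at B3LYP-D3(BJ)/def2-SVP in the gas phase is 18.2 kcal/mol above the complex of the two partners, with N7-C1 at 2.26 Å (bond order 0.19), N3-C5 at 2.25 Å (0.23).

With those four atoms in mind, where does the transition state lie? The transition state lies at 30% of the stretch of the path in which the bonds change.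

How high does it stand? The saddle point carries an 18.5 kcal/mol barrier in electronic energy above the complex of the two partners at B3LYP-D3(BJ)/def2-SVP in the gas phase. Beside it stands a 22.8 kcal/mol barrier in electronic energy above the complex of the two partners at ωB97M-V/def2-TZVP//B3LYP-D3(BJ)/def2-SVP in the gas phase.

How far have the forming bonds N7-C1 and N3-C5 come at the transition state? At the transition state the two forming bonds stand, on average, at 21% of their change in bond order; under 40% counts as early and over 60% as late, so it is early; the per cent of the stretch measures something else, the place on the way. The path runs in one stage.

Now N7-C1 and N3-C5 once more: at 77% of the stretch of the path in which the bonds change, the electronic energy at B3LYP-D3(BJ)/def2-SVP in the gas phase is 23.7 kcal/mol below the complex of the two partners, with N7-C1 at 1.76 Å (bond order 0.84), N3-C5 at 1.55 Å (1.04).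

From the point at 77% of that stretch the energy has 45.6 kcal/mol yet to fall to the minimum at the product end of the path. The calculation gives a -69.3 kcal/mol reaction energy in electronic energy between the minima at the two ends of the path at B3LYP-D3(BJ)/def2-SVP in the gas phase.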